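`CN=[C:9]=[N:8]C(C)C.C[C:5](=[O:7])[OH:4]>>C/N=[C:9](/[NH:8]C(C)C)[O:7][C:5](C)=[O:4]`

`CN=[C:9]=[N:8]c1ccccc1OC.C[C:5](=[O:7])[OH:4]>>C/N=[C:9](/[NH:8]c1ccccc1OC)[O:7][C:5](C)=[O:4]`

Read from left to right, both reactions drawn here are of one class: each is an addition of a carboxylic acid to a carbodiimide over a ring of six, giving the O-acylisourea.

The single change between the two structures lies on N8, one end of the carbodiimide: the isopropyl member carries an isopropyl group there, and the 2-methoxyphenyl member carries a benzene ring joined to N8 through one ring carbon, with a methoxy group on the neighbouring ring carbon. N8 is itself a reacting atom, and the changed group sits directly on it. All else is common to the two reactions. The central carbon of the carbodiimide, C9, stands double-bonded to N8 and to a second nitrogen, which bears a methyl group. The partner is acetic acid, in which C5 bears a methyl group, a doubly bonded O7 and the hydroxyl oxygen O4, whose hydrogen is H4. Two bonds form, N8-H4 and C9-O7, and one breaks, O4-H4. N8-C9 drops to a single bond, O7-C5 drops to a single bond, and C5-O4 rises to a double bond. In each product, C9 holds O7, N8 and the methyl-bearing nitrogen, to which its double bond remains; N8 bears the former H4 and the varied group; and O7 links C9 to C5, which carries O4 as its carbonyl oxygen.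

A gap is called only where it is larger than 1.0 kcal/mol; the barriers are given in electronic energy, in the gas phase; each structure is the one optimised at B3LYP-D3(BJ)/def2-SVP, whatever the level of its energy; for either member a barrier is the height above the separated molecules.

For the isopropyl member the barrier at M06-2X/def2-TZVP is 8.4 kcal/mol, for the 2-methoxyphenyl member it is 12.3 kcal/mol; between the two lies a gap of 3.9 kcal/mol, the isopropyl member being the lower.

At ωB97M-V/def2-TZVP one finds a barrier of 6.8 kcal/mol for the isopropyl member and of 10.1 kcal/mol for the 2-methoxyphenyl member; between the two lies a gap of 3.3 kcal/mol, the isopropyl member being the lower.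

The isopropyl member's barrier moves by -1.6 kcal/mol from M06-2X/def2-TZVP to ωB97M-V/def2-TZVP, the 2-methoxyphenyl member's by -2.2 kcal/mol; taken as the 2-methoxyphenyl member's barrier less the isopropyl member's, the gap is +3.9 kcal/mol at M06-2X/def2-TZVP and +3.3 kcal/mol at ωB97M-V/def2-TZVP, a move of 0.6 kcal/mol.

Taking the counted pairs of the class together, 42 pairs of 43 reactions, a single barrier moves by a median of 1.5 kcal/mol, the gap of a pair by a median of 0.2 kcal/mol, signs left aside; eight of ten gaps stay within 0.3 kcal/mol; where the gap is called at M06-2X/def2-TZVP, in 23 pairs, the order holds at ωB97M-V/def2-TZVP in 23, turns in none and is too close to call in none; the class's count takes in this pair too.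

When a further pair of the class is taken up, the gap at ωB97M-V/def2-TZVP is estimated as the gap at M06-2X/def2-TZVP, plus or minus 0.3 kcal/mol in eight cases of ten; the barriers themselves move at least twice as far: 1.5 kcal/mol in the median against 0.2 kcal/mol; how true either level is lies outside these numbers.

Here the gap moves by 0.6 kcal/mol, which is beyond the allowance of 0.3 kcal/mol; the pair's order holds: the isopropyl member has the lower barrier at M06-2X/def2-TZVP and at ωB97M-V/def2-TZVP.

How often such an estimate holds was counted on some computed cases of the class; for further cases it may hold less often.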